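`Fc1ccccc1[C:1]#[N+:8][S-:2].C[C:3]#[C:4]CO>>C[c:3]1[c:1](-c2ccccc2F)[n:8][s:2][c:4]1CO`

`Fc1ccccc1[C:1]#[N+:8][S-:2].C[C:3]#[C:4]C(F)(F)F>>C[c:3]1[c:1](-c2ccccc2F)[n:8][s:2][c:4]1C(F)(F)F`

One class holds both reactions shown: taken from left to right as drawn, either one is a 1,3-dipolar cycloaddition of a nitrile sulfide to an alkyne.

One group separates the two structures: the hydroxymethyl member has a hydroxymethyl group where the trifluoromethyl member has a trifluoromethyl group. On the left-hand side of each reaction stand two molecules. One is the same nitrile sulfide in both members: an ortho-fluorophenyl ring on C1, C1 triple-bonded to N8, and N8 bonded to S2, with a positive formal charge on N8 and a negative one on S2. The other is an alkyne, C3 triple-bonded to C4, with a methyl group on C3 and the varied group on C4. On the right-hand side stands one molecule, built around a five-membered ring of C1, N8, S2, C4 and C3.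

In both reactions the right-hand side has two bonds that the left-hand side lacks, C1-C3 and S2-C4, and these close the ring. The triple bonds C1-N8 and C3-C4 are gone; those atom pairs remain joined as ring bonds. The formal charges on N8 and S2 are gone as well. The varied group stands on C4 on both sides. Its carbon is bonded directly to an atom whose bonds change: the alkyne carbon C4 on the left, and on the right the ring carbon C4, which is bonded to S2.

One definition serves both members: right-hand side less left-hand side, taken between the separate, relaxed molecules of the two sides; gas phase and electronic energy are common to the four reaction energies; two reaction energies within 1.0 kcal/mol of each other are too close to call; otherwise the more negative one is named as the lower; the structures of reactants and products were optimised once, at B3LYP-D3(BJ)/def2-SVP, and both levels use them.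

At B3LYP-D3(BJ)/def2-SVP the hydroxymethyl member shows a reaction energy of -77.9 kcal/mol, the trifluoromethyl member one of -78.9 kcal/mol, 1.0 kcal/mol from each other: no lower member is named.

The reaction energies at B3LYP-D3(BJ)/def2-TZVP are -74.2 kcal/mol (the hydroxymethyl member) and -75.6 kcal/mol (the trifluoromethyl member); the trifluoromethyl member's reaction energy is the lower of the two, by 1.4 kcal/mol.

On paper, the trifluoromethyl member's reaction forwards and the hydroxymethyl member's backwards add up to an exchange, whose energy is the trifluoromethyl member's reaction energy less the hydroxymethyl member's.

Putting B3LYP-D3(BJ)/def2-TZVP in place of B3LYP-D3(BJ)/def2-SVP shifts the hydroxymethyl member's reaction energy by +3.7 kcal/mol and the trifluoromethyl member's by +3.3 kcal/mol; the difference between the two changes by 0.4 kcal/mol, from -1.0 kcal/mol to -1.4 kcal/mol.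

For this class the count runs over 363 pairs, which draw on 281 reactions: by size, reaction energies shift by 2.7 kcal/mol in the median and differences change by 0.3 kcal/mol; eight in ten differences change by no more than 0.7 kcal/mol; ranking is possible at B3LYP-D3(BJ)/def2-SVP for 186 pairs: at B3LYP-D3(BJ)/def2-TZVP the ranking comes out the same in 179, opposite in none, too close to call in 7; the pairs counted for the class include this pair.

Looking ahead to the next pair of this class, take the difference as it stands at B3LYP-D3(BJ)/def2-SVP and use that value at B3LYP-D3(BJ)/def2-TZVP: eight pairs out of ten stay within 0.7 kcal/mol; of the 186 ranked pairs the ranking survives in 179; for a single reaction energy the median shift is 2.7 kcal/mol: at least twice a difference's 0.3 kcal/mol; agreement between the two settings is counted; the accuracy of either level is a separate matter.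

This pair's own difference changes by 0.4 kcal/mol between the two settings, within the rule's 0.7 kcal/mol; no ranking can be given at B3LYP-D3(BJ)/def2-SVP; at B3LYP-D3(BJ)/def2-TZVP the trifluoromethyl member is the lower.

How often such an estimate holds was counted on some computed cases of the class; for further cases it may hold less often.

The reaction energies are better taken from ωB97M-V/def2-TZVP, which on the same geometries gives -84.9 kcal/mol for the hydroxymethyl member and -86.9 kcal/mol for the trifluoromethyl member.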